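`CC(C)(C(=O)C(F)(F)F)[C:6]#[CH:4].C[S:7][OH:8]>>CC(C)(C(=O)C(F)(F)F)[C:6](=[CH2:4])[S@:7](C)=[O:8]`

`CCC(C)(C)[C:6]#[CH:4].C[S:7][OH:8]>>CCC(C)(C)[C:6](=[CH2:4])[S@:7](C)=[O:8]`

The two reactions shown share their class: either one, taken from left to right as drawn, is a syn addition of a sulfenic acid to an alkyne over five centres, giving the vinyl sulfoxide.

The single change between the two structures is one group: the trifluoroacetyl member carries a trifluoroacetyl group where the ethyl member carries an ethyl group. On the left-hand side of each reaction stand two molecules: the terminal alkyne, with its triple bond C4-C6, and the sulfenic acid, whose S7 bears a methyl group and O8, and whose O8 bears H8. On the right-hand side stands one molecule, the vinyl sulfoxide. Two bonds are new there, C4-H8 and C6-S7, and one is gone, O8-H8. C4-C6 is drawn as a double bond on the right-hand side, and the bond between sulfur and oxygen, drawn single on the left-hand side, is drawn double. C4 is a terminal methylene end carrying the former H8, and C6 carries S7. The changed group is attached to a saturated carbon that also bears two methyl groups and is bonded to C6. On each side, this carbon is the atom next to C6, and the changed group stands further off, one atom beyond it.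

Reaction energies are ranked with their signs, the more negative being the lower, and not ranked at 1.0 kcal/mol or less apart; the four numbers rest on the structures optimised at B3LYP-D3(BJ)/def2-SVP; a reaction energy is, for both members, the difference between the separate, relaxed molecules of the two sides, left-hand side subtracted from right-hand side; the reaction energies compared are electronic ones, for the gas phase.

For the reaction energy at M06-2X/def2-TZVP the calculation returns -28.8 kcal/mol for the trifluoroacetyl member and -25.7 kcal/mol for the ethyl member: a difference of 3.1 kcal/mol, and the trifluoroacetyl member lies lower.

At ωB97M-V/def2-TZVP, -31.8 kcal/mol is computed as the reaction energy of the trifluoroacetyl member, -28.4 kcal/mol as that of the ethyl member: the trifluoroacetyl member is lower in reaction energy by 3.4 kcal/mol.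

Run the ethyl member's reaction forwards and the trifluoroacetyl member's backwards, on paper: the energy of that exchange is the ethyl member's reaction energy less the trifluoroacetyl member's.

As the level changes, the trifluoroacetyl member's reaction energy shifts by -3.0 kcal/mol, the ethyl member's by -2.7 kcal/mol; the difference between the two changes by 0.3 kcal/mol, from +3.1 kcal/mol to +3.4 kcal/mol.

In this class, where 217 pairs of 172 reactions are counted, a pair's difference changes by a median of 0.2 kcal/mol, against 2.9 kcal/mol for a reaction energy alone, both as sizes; in eight pairs out of ten the change is 0.6 kcal/mol or less; for the 139 pairs that can be ranked at M06-2X/def2-TZVP, the ranking at ωB97M-V/def2-TZVP is the same in 132, reversed in none and too close to call in 7; that count includes this pair.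

For one more pair from the class, the difference at M06-2X/def2-TZVP is kept as the estimate at ωB97M-V/def2-TZVP, with 0.6 kcal/mol either way covering eight cases out of ten; of the 139 ranked pairs the ranking survives in 132; for a single reaction energy the median shift is 2.9 kcal/mol, two times the difference's 0.2 kcal/mol or more; the 0.6 kcal/mol reflects how the differences scatter, not how accurate either level is.

For this pair the rule is off by 0.3 kcal/mol, a miss within the 0.6 kcal/mol that covers eight pairs in ten; at M06-2X/def2-TZVP as at ωB97M-V/def2-TZVP, the lower reaction energy belongs to the trifluoroacetyl member.

How often such an estimate holds was counted on some computed cases of the class; for further cases it may hold less often.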